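Notes to self on a pair that differs in one group. Reading the drawings: `[H]/N=[CH:9]\[CH3:2]` is the hydrogen-giving partner in both members. Its imine carbon C9 carries H9, and the methyl carbon C2 next to it carries H2. The receiving partner is `C[C:3](C)=[CH2:6]` in the hydrogen member and `C[C:3](C)=[CH:6]N` in the amino member. C3 bears two methyl groups in both. C6 bears only hydrogens in one and an amino group in the other. The change therefore sits directly on an atom that gains a bond, and next to C3.

Between reactants and products C3-H9 forms and C6-H2 forms, while C9-H9 breaks and C2-H2 breaks. The products are `C=C=N` plus `CC(C)C` or `CC(C)CN`. At the transition state the reacting atoms form a ring of six atoms.

What would one expect with no numbers at hand? The forecaster reasoned that H9 would go to C3 with hydridic character and that H2 would go to C6 with protic character. The forecaster argued that the ideal receiving partner would be poor in electrons at C3 and rich at C6. It reasoned that the nitrogen lone pair would push density onto C3 and leave C6 depleted, so that the amino group would work against that polarity. The forecaster thought the amino compound would also give up its lone-pair conjugation as C6 becomes saturated. It expected the hydrogen member to have the lower barrier, with a gap between the two.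

Convention for the energies: barriers are counted from the separate reactants, each as the data set optimised it on its own; unless something else is named they are given in electronic energy, in the gas phase, at B3LYP-D3/TZVP. The energies are the RGD1 data set's own, at B3LYP-D3/TZVP; the set assigned each saddle point to its reaction with a trained classifier and reports no path followed from any of them at a DFT level; bond orders and charges are ours, at B3LYP-D3(BJ)/def2-SVP on the data set's geometries. On which member comes out below: the blind forecast that the hydrogen member would have the lower barrier holds: the barrier in electronic energy at B3LYP-D3/TZVP in the gas phase (above the separate reactants, each as the data set optimised it on its own) for the hydrogen member, 59.5 kcal/mol, is lower than that for the amino member, 64.4 kcal/mol. For the size of the difference, the blind forecast of 3.0 kcal/mol for the gap by which the hydrogen member would lie below the other, both barriers taken in electronic energy at B3LYP-D3/TZVP in the gas phase (above the separate reactants, each as the data set optimised it on its own), came out 1.9 kcal/mol too small, which counts as a hit. As computed, the barrier in electronic energy at B3LYP-D3/TZVP in the gas phase (above the separate reactants, each as the data set optimised it on its own) of the amino member lies 4.9 kcal/mol above that of the hydrogen member.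

Now the two saddle points, bond by bond. A note on the measure: bond orders are Wiberg bond orders in the IAO basis, at B3LYP-D3(BJ)/def2-SVP on the data set's geometries. The amino group stands on C6. The bond to ask about at that atom is C6-H2: the share of its change in bond order that C6-H2 has made at the transition state of the amino member, 51%, is smaller than that at the transition state of the hydrogen member, 58%. H2 comes from C2, and for that bond the share of its change in bond order that C2-H2 has made at the transition state of the amino member, 52%, is smaller than that at the transition state of the hydrogen member, 60%. Then the other hydrogen, at the neighbouring carbon C3: the share of its change in bond order that C3-H9 has made at the transition state of the amino member, 57%, is larger than that at the transition state of the hydrogen member, 44%. On the side that gives up H9, the share of its change in bond order that C9-H9 has made at the transition state of the hydrogen member, 45%, is smaller than that at the transition state of the amino member, 59%.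

Averaged over the four bonds, the mean share of their change in bond order that the four forming and breaking bonds have made at the transition state of the hydrogen member, 52%, and that at the transition state of the amino member, 55%, are about the same. As for position, the transition state is central in both members. On how evenly the bonds change, the calculation finds a synchronicity of 0.91 at the transition state of the hydrogen member and a synchronicity of 0.96 at the transition state of the amino member. For the two sides of the step, the reaction energy in electronic energy at B3LYP-D3/TZVP in the gas phase (between the molecules of the two sides, each as the data set optimised it on its own) for the hydrogen member, 4.3 kcal/mol, is lower than that for the amino member, 9.7 kcal/mol.

Which share of bond change goes with the barrier in this pair?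

In this pair the lower barrier in electronic energy at B3LYP-D3/TZVP in the gas phase goes with the smaller share of its change in bond order that C3-H9 has made at the transition state.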